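Where do the frontier orbitals lie in the two molecules of `CCO[C:2]1=[CH:12][CH2:8][CH2:11][CH:4]=[C:5]1C.[CH:6]#[CH:1]>>CCO[c:2]1[cH:12][cH:8][cH:11][cH:4][c:5]1C.[CH2:6]=[CH2:1]`? Partner A is `CCO[C:2]1=[CH:12][CH2:8][CH2:11][CH:4]=[C:5]1C`, which bears C2, H11, C4, C5, C8, H8, C11 and C12, and partner B is `[CH:6]#[CH:1]`, which bears C1 and C6. The level is ωB97M-V/def2-TZVP//B3LYP-D3(BJ)/def2-SVP in the gas phase, the energies are given in electronic energy and a barrier is counted from the separated molecules, unless something else is named. Partner A has the HOMO of partner A at -5.4 eV at B3LYP-D3(BJ)/def2-SVP and the LUMO of partner A at -0.4 eV at B3LYP-D3(BJ)/def2-SVP. Partner B has the HOMO of partner B at -8.0 eV at B3LYP-D3(BJ)/def2-SVP and the LUMO of partner B at 1.0 eV at B3LYP-D3(BJ)/def2-SVP. Which occupied orbital stands closer to the other molecule's empty one? The gap from the HOMO of partner B to the LUMO of partner A at B3LYP-D3(BJ)/def2-SVP, 7.6 eV, is larger than the gap from the HOMO of partner A to the LUMO of partner B at B3LYP-D3(BJ)/def2-SVP, 6.3 eV.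

As drawn, from left to right, this step is a transfer of two hydrogens from a cyclohexadiene to an alkyne, drawn as one step.

A name is only a start; the drawing has to be read atom by atom. Two bonds must break, H8-C8 and C11-H11, and two must form, H8-C6 and H11-C1. C8 and C11 are neighbours in the six-membered ring, and C6 and C1 are the two carbons of the triple bond. The ethoxy group stands on C2 and the methyl group on C5; C12 lies between C2 and C8, and C4 between C5 and C11. Three things are open. Do the two hydrogens travel as a pair? How far has each bond moved when the energy peaks? What does the climb cost?

The saddle point has lengths of 1.51 Å for H8-C6 and 1.52 Å for H11-C1 and 1.26 Å for H8-C8 and 1.25 Å for C11-H11 at the transition state. One geometry is a single frame, and the path itself has to answer the first question. Along the path H8-C6 and H11-C1 change together, and along the path H8-C8 and C11-H11 change together.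

Measuring progress takes a definition: by bond order is meant the Wiberg bond order in the IAO basis, by charge the IAO charge, at B3LYP-D3(BJ)/def2-SVP. The four forming and breaking bonds have made 34% of their change in bond order on average at the transition state, and the structure has a synchronicity of 0.98 at the transition state. Where on the path does that place it? The saddle point is early, and the path runs in one stage.

Which partner gives electrons at that point? Partner A has given up 0.13 e of charge at the transition state, and partner B has taken up 0.13 e of charge at the transition state.

What does it cost to bend each molecule into this shape? The electronic distortion energy of partner B at B3LYP-D3(BJ)/def2-SVP in the gas phase, 14.3 kcal/mol, is smaller than that of partner A, 25.0 kcal/mol. Does the contact between the partners pay any of that back? The 25.0 kcal/mol of electronic energy to distort partner A, the 14.3 kcal/mol of electronic energy to distort partner B and the electronic interaction energy of -14.6 kcal/mol between them add up to the barrier of 24.7 kcal/mol in electronic energy above the separated molecules at B3LYP-D3(BJ)/def2-SVP in the gas phase.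

How high is the climb? The calculation has a 35.9 kcal/mol barrier at ωB97M-V/def2-TZVP//B3LYP-D3(BJ)/def2-SVP in the gas phase, in electronic energy, above the separated molecules. And where does the step end? Its end point comes with a reaction energy of -49.0 kcal/mol at ωB97M-V/def2-TZVP//B3LYP-D3(BJ)/def2-SVP in the gas phase, in electronic energy, between the separate, relaxed molecules of the two sides.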